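I read a scheme like this the way I read any other, by asking what is attached to what: `CC[N+:7](=[CH2:6])[O-:8].CO/[CH:4]=[CH:1]/C#N>>CC[N:7]1[CH2:6][C@@H:4](OC)[C@H:1](C#N)[O:8]1`. On the left, N7 carries an ethyl group and a positive formal charge. It is double-bonded to the methylene carbon C6 and single-bonded to the negatively charged oxygen O8. In the other partner, C4 bears a methoxy group and C1 bears a cyano group, and these two carbons are joined by a double bond. On the right, two new bonds have formed, C6-C4 and O8-C1. C6-N7 drops to a single bond, and C4-C1 drops to a single bond as well. N7 and O8 stay joined, so the product has a ring of five atoms: N7, C6, C4, C1 and O8. The methoxy carbon ends up bonded to the methylene carbon, and the cyano carbon ends up bonded to oxygen.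

The step drawn here, read from left to right, is a 1,3-dipolar cycloaddition of a nitrone to an alkene.

The saddle point here is the endo one, with the cyano group as the reference group, and its reacting atoms form a ring of five atoms. That saddle point and the minima on both sides were optimised at B3LYP-D3(BJ)/def2-SVP, and every other level in this account is a single point on those structures. Two things interest me as someone deciding whether to trust a quoted barrier. How high is the climb to this saddle point at each level? And how far apart do the levels put the same structures?

The level here is B3LYP-D3(BJ)/def2-SVP in the gas phase and the kind of energy electronic energy, save where another is named; a barrier is measured from the separated molecules.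

The calculation gives the step a barrier of 13.6 kcal/mol at B3LYP-D3(BJ)/def2-SVP in the gas phase, in electronic energy, above the separated molecules. The first single point carries a barrier of 18.8 kcal/mol at B3LYP-D3(BJ)/def2-TZVP//B3LYP-D3(BJ)/def2-SVP in the gas phase, in electronic energy, above the separated molecules. Next on the same structures comes a barrier of 16.1 kcal/mol at PBE0-D3(BJ)/def2-TZVP//B3LYP-D3(BJ)/def2-SVP in the gas phase, in electronic energy, above the separated molecules. Another single point yields a barrier of 15.4 kcal/mol at ωB97X-D/def2-SVP//B3LYP-D3(BJ)/def2-SVP in the gas phase, in electronic energy, above the separated molecules. The remaining one shows a barrier of 14.7 kcal/mol at M06-2X/6-31G(d)//B3LYP-D3(BJ)/def2-SVP in the gas phase, in electronic energy, above the separated molecules.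

Now the energy balance between the open partners and the finished ring. The step has a reaction energy of -19.1 kcal/mol at B3LYP-D3(BJ)/def2-SVP in the gas phase, in electronic energy, between the separate, relaxed molecules of the two sides. The first single point assigns it a reaction energy of -13.5 kcal/mol at B3LYP-D3(BJ)/def2-TZVP//B3LYP-D3(BJ)/def2-SVP in the gas phase, in electronic energy, between the separate, relaxed molecules of the two sides. Next stands a reaction energy of -22.0 kcal/mol at PBE0-D3(BJ)/def2-TZVP//B3LYP-D3(BJ)/def2-SVP in the gas phase, in electronic energy, between the separate, relaxed molecules of the two sides. Then comes a reaction energy of -25.8 kcal/mol at ωB97X-D/def2-SVP//B3LYP-D3(BJ)/def2-SVP in the gas phase, in electronic energy, between the separate, relaxed molecules of the two sides. The remaining entry is a reaction energy of -29.7 kcal/mol at M06-2X/6-31G(d)//B3LYP-D3(BJ)/def2-SVP in the gas phase, in electronic energy, between the separate, relaxed molecules of the two sides.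

What separates each barrier from the number at the level of the geometry? Taking the levels in the same order, going from B3LYP-D3(BJ)/def2-SVP to B3LYP-D3(BJ)/def2-TZVP//B3LYP-D3(BJ)/def2-SVP, in electronic energy in the gas phase, raises the barrier, counted from the separated molecules, by 5.2 kcal/mol. For the next one, going from B3LYP-D3(BJ)/def2-SVP to PBE0-D3(BJ)/def2-TZVP//B3LYP-D3(BJ)/def2-SVP, in electronic energy in the gas phase, raises the barrier, counted from the separated molecules, by 2.5 kcal/mol. Then, going from B3LYP-D3(BJ)/def2-SVP to ωB97X-D/def2-SVP//B3LYP-D3(BJ)/def2-SVP, in electronic energy in the gas phase, raises the barrier, counted from the separated molecules, by 1.8 kcal/mol. And for the remaining level, going from B3LYP-D3(BJ)/def2-SVP to M06-2X/6-31G(d)//B3LYP-D3(BJ)/def2-SVP, in electronic energy in the gas phase, raises the barrier, counted from the separated molecules, by 1.1 kcal/mol.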